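Start with the drawing, `C[C:9](=O)[NH:4][CH2:1]CO>>[H]/[N:4]=[CH:1]\CO.C[CH:9]=O`: you see an acetyl group on N4, a hydrogen on N4 as well, and next to N4 the carbon C1, which carries two hydrogens, H1 among them, and a hydroxymethyl group. A carbon-hydrogen bond forms, a carbon-hydrogen bond breaks, a carbon-nitrogen bond breaks and a carbon-nitrogen single bond becomes a double bond: this step and the other members of its class, steps that start from one molecule, taken from two public data sets and computed anew, share this pattern of bonds. The class takes in which changing bonds share an atom and leaves out all else in a structure; in size the members go up to 10 non-hydrogen atoms. What is the starting molecule? It is an amide, and C9 is its carbonyl carbon, bonded to a methyl group, an oxygen and N4. How are C1 and C9 related? They share no bond in the amide; N4 stands between them. Which bonds go? N4-C9 breaks, and that cuts the amide into two molecules. C1-H1 breaks as well. Where does H1 end up? On C9, where C9-H1 forms. At the saddle point the reacting atoms form a ring of four atoms: C1, N4, C9 and H1. And what comes out? One product is an imine, `[H]/[N:4]=[CH:1]\CO`, in which C1-N4 rises to a double bond, with C1 bearing one hydrogen and the hydroxymethyl group and N4 bearing one hydrogen. The other is acetaldehyde, `C[CH:9]=O`, in which C9 now bears the former H1 beside its methyl group and its oxygen. In this class one molecule passes through the saddle point; its barriers here are measured from the minimum at the reactant end of the path, at B3LYP-D3(BJ)/def2-SVP, on that level's own geometries and harmonic frequencies, the gas ideal at 1 atm, 298.15 K. A Gibbs free energy of activation adds to the electronic barrier the changes in zero-point energy, thermal enthalpy and, times minus the temperature, entropy. This step's barrier goes from 89.1 kcal/mol in electronic energy to 85.8 kcal/mol in free energy: by -3.3 kcal/mol. Over 83 counted steps of the class: a median correction of -3.5 kcal/mol, -5.1 kcal/mol to -2.4 kcal/mol for four in five; this step's correction lies inside that range. For a further step of the class: its electronic barrier less 3.5 kcal/mol, margin 1.6 kcal/mol: enough in at least four of five counted steps. Applied here the rule yields 85.6 kcal/mol, the calculation 85.8 kcal/mol; that leaves 0.2 kcal/mol, which is inside the margin.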